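Take a look at what sits on the reacting atoms, because that is where this case begins. Here is the reaction as drawn: `[N-:2]=[N+:4]=[O:3].CC[C:9](C(=O)OC)=[CH2:6]>>CC[C@:9]1(C(=O)OC)[O:3][N:4]=[N:2][CH2:6]1`.

On the left you have two partners. One of them, `[N-:2]=[N+:4]=[O:3]`, is a chain of three atoms: N2 at one end, N4 in the middle, O3 at the other end. N2 carries the formal minus charge, N4 carries the formal plus charge, and O3 carries none. Nothing else hangs on this chain, neither carbon nor hydrogen.

The other partner, `CC[C:9](C(=O)OC)=[CH2:6]`, has a carbon-carbon double bond, C9-C6. What stands on its two ends? C6 is a methylene end, with two hydrogens. C9 carries two groups, an ethyl group and the ester group, and the carbonyl carbon of that ester group is bonded straight to C9. C9 has no hydrogen at all. What about those two groups themselves? The ester group and the ethyl group are drawn unchanged on both sides of the arrow.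

Which ends meet? Read the product: `CC[C@:9]1(C(=O)OC)[O:3][N:4]=[N:2][CH2:6]1`. O3 is bonded to C9, and N2 is bonded to C6. The oxygen end of the chain therefore lands on the carbon with the ethyl and ester groups, and the terminal nitrogen lands on the methylene end. How many bonds form? Two: O3-C9 and N2-C6, in the same step. And the bonds already there? O3-N4 drops to a single bond, and C9-C6 drops to a single bond. N2-N4 is drawn double on both sides of the arrow.

Walk round the product and you count a five-membered ring: C9 to O3, O3 to N4, N4 to N2, N2 to C6, and C6 back to C9. No formal charges remain in it. C9 now bears O3, C6, the ethyl group and the ester group. At the saddle point the reacting atoms form a ring of five atoms, and the ester carbonyl group is s-cis to the reacting C9-C6 double bond.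

How high is the barrier to reach it?

Energies are electronic, at B3LYP-D3(BJ)/def2-SVP; the barrier is counted from the complex of the two partners; each number in a solvent rests on single points at the gas-phase geometries and is set against the gas phase; 0.5 kcal/mol or less counts as about the same. For this step the calculation gives a barrier of 26.9 kcal/mol in the gas phase. For acetonitrile, the conductor-like model lowers the barrier by 0.7 kcal/mol; SMD lowers it by 1.7 kcal/mol. For toluene, the conductor-like model lowers the barrier by 0.4 kcal/mol; SMD lowers it by 0.9 kcal/mol: the first counts as about the same as in the gas phase. Acetonitrile and toluene leave the barrier about where the other does, 0.3 kcal/mol apart, both in the conductor-like model. The charges are IAO charges. The labelled atoms are N2, N4 and O3 of the three-atom chain and C6 and C9 of the carbon-carbon double bond: O3-C9 forms, N2-C6 forms, O3-N4 drops to a single bond, and C9-C6 drops to a single bond. At the transition state the labelled atoms bear 0.22 e less charge, signs aside, than at the reactant end of the path. In every 100 steps computed alike whose labelled atoms bear over 0.10 e less charge, signs aside, at the transition state, acetonitrile in the conductor-like model lowers the barrier in 31, raises it in 31 and leaves it about the same in 38: this step belongs to the 31 with the lower barrier; in SMD acetonitrile lowers this step's barrier.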